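Student: Which groups sit at the atoms that react here, and which bonds are new on the product side?

Tutor: Start from the two ends of the open chain, as drawn: `O=[N+]([O-])[C:3](/[CH:10]=[CH:5]\[CH:7]=[CH2:4])=[C:6]=[O:9]>>O=[N+]([O-])[C:3]1=[CH:10][CH:5]=[CH:7][CH2:4][C:6]1=[O:9]`. As drawn, from left to right, this step is a six-electron ring closure of a dienylketene to a cyclohexa-2,4-dienone. At one end of the reactant stands the ketene unit: C6 carries a double bond to O9 and another double bond to C3. C3 bears the nitro group, with its formally positive nitrogen and formally negative oxygen, and it is also bonded to C10. From C10 the chain runs through C5 and C7 to C4, with double bonds drawn at C10-C5 and C7-C4. C4 is a methylene end, bonded to C7 and two hydrogens. The new bond is C6-C4, and it closes the ring. No bond is lost between any two atoms. C6-C3 drops to a single bond, C10-C5 drops to a single bond, and C7-C4 drops to a single bond. C3-C10 rises to a double bond, and C5-C7 rises to a double bond. The product is a cyclic ketone: C6 is its carbonyl carbon, double-bonded to O9 and flanked by the ring methylene C4 and by C3, the ring carbon with the nitro group.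

By reaction energy is meant the difference between the reactant and the product, each at its lowest located minimum; all energies are electronic energies in the gas phase; the geometries come from B3LYP-D3(BJ)/def2-SVP and stay the same at both levels. From M06-2X/def2-TZVP to ωB97M-V/def2-TZVP this step's reaction energy goes from -23.3 kcal/mol to -25.1 kcal/mol; the shift is -1.8 kcal/mol. Within the class, over 127 counted steps, the shift has its median at -2.3 kcal/mol; -3.1 kcal/mol to -1.8 kcal/mol holds eight of ten; this step is among those counted and lies at the upper end of that span. With a further step of this class in hand, its reaction energy at M06-2X/def2-TZVP less 2.3 kcal/mol stands for the one at ωB97M-V/def2-TZVP; 0.8 kcal/mol is the margin (how far that span reaches from its median); the margin tells how well the one level can stand in for the other in this class, not how accurate either is. Applied to this step, the rule turns -23.3 kcal/mol into -25.6 kcal/mol (less 2.3 kcal/mol); the value computed at ωB97M-V/def2-TZVP is -25.1 kcal/mol; the two values lie 0.5 kcal/mol apart, inside the margin.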